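What could the forecaster see? It saw the structures, the bonds that change, the level, the medium and the question. It saw no number of the calculation. I write the step down as it saw it: `c1(C)ccc(NC(N/N=C/c2cc3cccc(c3n[c:5]2[Cl:7])C)=S)cc1.[O-:6][c:9]1ccccc1>>C(Nc1ccc(cc1)C)(=S)N/N=C/c1[c:5](nc2c(C)cccc2c1)[O:6][c:9]1ccccc1.[Cl-:7]`. The change drawn is an attack by an anion on an aromatic carbon that bears a halogen. I read C5 as the ring carbon bonded to the ring nitrogen and to Cl7. O6 is the anionic oxygen on C9. Two bonds are listed as drawn: C5-O6 forms and C5-Cl7 breaks.

I set the forecast down now, and only then do I turn to the numbers. The forecaster reasoned that the ring nitrogen next to C5 could carry the incoming negative charge. It thought the conjugated hydrazone would withdraw electron density as well. The forecaster expected oxygen attack to be advanced at the saddle point, with the C5-O6 bond clearly longer than in the final aryl ether. It expected the C5-Cl7 bond to stretch only moderately, because the ring should absorb the charge before chloride departs. The forecaster argued that the phenoxide oxygen should bind tightly to the acidic nitrogen-hydrogen groups of the thiourea and hydrazone in the gas phase. The oxygen would have to give up at least part of that binding to reach C5. The forecaster concluded that this should raise the barrier.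

Now the calculation. Both energies and geometries were computed with OrbMol v2, a neural network potential. The measure is gas-phase electronic energy, from the complex of both partners.

I commit to the height of the step first. This step has a barrier that comes to 13.6 kcal/mol. The blind guess of 20.0 kcal/mol for the barrier lies 6.4 kcal/mol over the calculated value. For the balance of the whole step, I note a -22.5 kcal/mol reaction energy between the two end minima, where the products stay together as one complex. One conformer and arrangement of the partners was followed, and a lower one is not ruled out.

Next I look inside the saddle point. GFN2-xTB supplied both the charges and the Wiberg bond orders. In that one picture I read C5-O6 with a bond order of 0.46 in the transition state, C5-Cl7 with a bond order of 0.87 and C9-O6 with a bond order of 1.20.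

I take the new bond next. The computed saddle point has C5-O6 measuring 1.83 Å at the saddle point. The guess of 1.90 Å for C5-O6 is 0.07 Å longer than the calculated value. The product shows a C5-O6 length of 1.36 Å at the end of the path.

That leaves the bond to chlorine, and I put its two pictures side by side. The reactant side has C5-Cl7 of length 1.75 Å at the start of the path, and the saddle point has C5-Cl7 of length 1.81 Å at the transition state. The guess of 2.10 Å for C5-Cl7 is 0.29 Å longer than the calculated value. The potential imitates ωB97M-V in def2-TZVPD. The energy of the saddle point was lowered by three tenths of a kcal/mol, a shift fitted to DFT on related steps.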